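Notes to self on the step `[H]/N=[C:2](CC(=O)O)\[C:6](=[N:3]\[H])[NH2:9]>>[H]/N=[C:2](/CC(=O)O)[NH:3][C-:6]=[NH2+:9]`, forecast against calculation.

The forecaster thought of a migration on seeing the structures: it pictured C2 moving from C6 over to the neighbouring N3. From the drawing alone, C6-C2 breaks and C2-N3 forms. C2 carries its own imine nitrogen and the carboxymethyl side chain along. C6 stays bonded to N3 and to the amino nitrogen N9, and in the product it is drawn with a negative formal charge next to a positively charged N9. Reactant is `[H]/N=C(N)/C(CC(=O)O)=N\[H]`, product is `[H]/N=C(/CC(=O)O)N[C-]=[NH2+]`.

The forecaster reasoned that the divalent carbon left at C6 would lie high above the starting amidine, and that the step should therefore cost energy. The forecaster inferred that the transition state should be late and should look like the product. It reasoned that the carbon-carbon bond should already be strongly stretched at the saddle point, while the new carbon-nitrogen bond should be only somewhat longer than an ordinary single bond. The forecaster argued that breaking a strong carbon-carbon bond while making a carbene should demand a very high barrier, one that it expected to lie beyond ordinary thermal chemistry. The forecaster judged that the saturated side chain could give the bridging centre no electronic help.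

Now the calculation, geometry to begin with. Three of the labelled atoms, C2, C6 and N3, form a ring at the saddle point, and N9 sits outside it. For the forming bond the optimised saddle point has a C2-N3 distance of 1.60 Å at the transition state, on the way to a C2-N3 distance of 1.41 Å at the product end of the path. The blind forecast of 1.60 Å for C2-N3 at the transition state is exactly the calculated value and counts as a hit.

The breaking bond starts from a C6-C2 distance of 1.51 Å at the reactant end of the path. At the saddle point the computed structure shows a C6-C2 distance of 1.64 Å at the transition state. For this second length, the forecast of 1.95 Å for C6-C2 is 0.31 Å longer than the calculated value.

Next question: how far has each bond come? A convention to note here: bond orders are Wiberg bond orders in the IAO basis and charges are IAO charges, at B3LYP-D3(BJ)/def2-SVP. The ring bonds carry a C2-N3 bond order of 0.66 at the transition state and a C6-C2 bond order of 0.65. In terms of progress, C2-N3 stands at 61% of its change in bond order, and C6-C2 stands at 32% of its change in bond order. Worth writing down as well: at the transition state, C6-C2 is less advanced than C2-N3. The other two bonds at C6 come with a C6-N9 bond order of 1.36 at the transition state and a C6-N3 bond order of 1.40. The overall measure is a synchronicity of 0.69 at the transition state, and the path runs in one stage. Averaged over the pair, the two forming and breaking bonds have made 46% of their change in bond order on average at the transition state. On the place of the saddle point along the path: the blind forecast that the transition state would be late does not hold: the saddle point is central.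

Charges, each atom beside its own starting value. C6 goes from 0.24 e on C6 at the reactant end of the path to 0.11 e on C6 at the transition state. C2 has 0.18 e on C2 at the reactant end of the path and then 0.27 e on C2 at the transition state. N3 has -0.50 e on N3 at the reactant end of the path and then -0.36 e on N3 at the transition state.

Finally the energies. Convention for these: barriers are counted from the minimum at the reactant end of the path; unless something else is named they are given in electronic energy, in the gas phase, at ωB97M-V/def2-TZVP//B3LYP-D3(BJ)/def2-SVP. The two ends of the path are separated by a reaction energy of 21.7 kcal/mol in electronic energy between the minima at the two ends of the path at ωB97M-V/def2-TZVP//B3LYP-D3(BJ)/def2-SVP in the gas phase. The climb to the three-membered saddle point is a barrier in electronic energy above the minimum at the reactant end of the path at ωB97M-V/def2-TZVP//B3LYP-D3(BJ)/def2-SVP in the gas phase that comes to 64.6 kcal/mol. As to the height, the blind forecast of 68.0 kcal/mol for the barrier in electronic energy above the minimum at the reactant end of the path at ωB97M-V/def2-TZVP//B3LYP-D3(BJ)/def2-SVP in the gas phase lies 3.4 kcal/mol over the calculated value.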